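Where between the starting molecules and the product does the transition state of this step lie? I start from the drawing. Here is the step: `N#Cc1ccc([C:3]#[N+:1][CH2-:5])cc1.c1coc([C:7]#[N:6])n1>>N#Cc1ccc([C:3]2=[N:1][CH2:5][N:6]=[C:7]2c2ncco2)cc1`. As drawn, from left to right, this step is a 1,3-dipolar cycloaddition of a nitrile ylide to a cyano group. Partner A is `[CH2-:5][N+:1]#[C:3]c1ccc(C#N)cc1`, which bears N1, C3 and C5, and partner B is `[N:6]#[C:7]c1ncco1`, which bears N6 and C7.

I read the left side. C5 is a methylene end, bound to N1, and it carries the formal minus. N1 carries the formal plus and is triple-bonded to C3. C3 bears a benzene ring with a cyano group in the para position. In partner B, the reacting group is the cyano group, C7 and N6. That group sits on a five-membered ring with one oxygen and one nitrogen.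

Now the right side. Two bonds must form: C3-C7 and C5-N6. The product holds a new five-membered ring. C7-N6 and N1-C3 are each drawn triple on the left and double on the right.

Questions stand open. How far do the bonds get at the saddle point? Which partner gives electrons? How high is the climb?

I take the geometry now. The optimised structure has a single imaginary frequency of 301i cm-1, and it shows lengths of 2.22 Å for C3-C7 and 2.41 Å for C5-N6 at the transition state. At the product end I read a C3-C7 distance of 1.50 Å at the product end of the path and a C5-N6 distance of 1.45 Å.

By bond order is meant the Wiberg bond order in the IAO basis, by charge the IAO charge, at B3LYP-D3(BJ)/def2-SVP. How far has each forming bond come? The bond order of C3-C7 at the transition state, 0.27, is larger than that of C5-N6, 0.21. C3-C7 has made 26% of its change in bond order at the transition state, and C5-N6 has made 21% of its change in bond order. The bonds already present come next. I find a bond order of 2.57 for C7-N6 and a bond order of 1.53 for C5-N1. That answers my opening question: the transition state is early. I commit to the shape of the path too: the path has a single stage. The step has a synchronicity of 0.89 at the transition state.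

Which partner gives electrons? I compare the frontier gaps. The gap from the HOMO of partner A to the LUMO of partner B at B3LYP-D3(BJ)/def2-SVP, 3.9 eV, is smaller than the gap from the HOMO of partner B to the LUMO of partner A at B3LYP-D3(BJ)/def2-SVP, 5.4 eV. The flow of charge at the saddle point is next. Partner A has given up 0.21 e of charge at the transition state, and partner B has taken up 0.21 e of charge at the transition state. For the methylene end I set C5 with a charge of -0.26 e at the reactant end of the path beside C5 with a charge of -0.15 e at the transition state. For the nitrogen of the cyano group I set N6 with a charge of -0.19 e at the reactant end of the path beside N6 with a charge of -0.27 e at the transition state.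

How high is the climb? Here the level is ωB97M-V/def2-TZVP//B3LYP-D3(BJ)/def2-SVP in the gas phase, energies are told in enthalpy and a barrier is measured from the separated molecules, save where something else is named. The climb comes out as a barrier of 4.4 kcal/mol at ωB97M-V/def2-TZVP//B3LYP-D3(BJ)/def2-SVP in the gas phase, in enthalpy, above the separated molecules. Where does the step end? It ends with a -64.7 kcal/mol reaction energy at ωB97M-V/def2-TZVP//B3LYP-D3(BJ)/def2-SVP in the gas phase, in enthalpy, between the separate, relaxed molecules of the two sides.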